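`C/[N+:5]([CH2-:1])=[CH:6]/C.C[C:4]#[C:7]CO>>C[N:5]1[CH2:1][C:7](CO)=[C:4](C)[C@H:6]1C`

`C/[N+:5]([CH2-:1])=[CH:6]/C.C[C:4]#[C:7]C(F)(F)F>>C[N:5]1[CH2:1][C:7](C(F)(F)F)=[C:4](C)[C@@H:6]1C`

The two reactions shown share their class: either one, taken from left to right as drawn, is a 1,3-dipolar cycloaddition of an azomethine ylide to an alkyne.

The one change between the two structures: the hydroxymethyl member has a hydroxymethyl group on C7 of the alkyne, and the trifluoromethyl member has a trifluoromethyl group on that atom. Left-hand side of each: two separate molecules. One is the azomethine ylide, the same in both members, with a formal negative charge on the methylene end C1 and a formal positive charge on N5. N5 carries a methyl group and is double-bonded to C6, which carries a methyl group of its own. The other molecule is the alkyne, with a triple bond C4-C7 and a methyl group on C4. Right-hand side of each: one molecule, a five-membered ring running N5, C1, C7, C4, C6 and back to N5. Two bonds form, C6-C4 and C1-C7. C6-N5 drops to a single bond. C4-C7, triple on the left-hand side, is a double bond on the right-hand side. The formal charges on C1 and N5 are gone. The changed group sits directly on C7 on both sides: on an alkyne carbon at the left, on a ring carbon at the right. C7 is itself an atom whose bonds change.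

A difference of 1.0 kcal/mol or less is too close to call; above that, the lower reaction energy is the more negative or less positive one; reactants and products keep the structures optimised at B3LYP-D3(BJ)/def2-SVP, at whichever level their energy is computed; neither the kind of energy nor the medium changes: each number is an electronic reaction energy in the gas phase; right-hand side less left-hand side, taken between the separate, relaxed molecules of the two sides: that is either member's reaction energy.

At B3LYP/def2-SVP, -75.0 kcal/mol is computed as the reaction energy of the hydroxymethyl member, -79.5 kcal/mol as that of the trifluoromethyl member: the trifluoromethyl member is lower in reaction energy by 4.5 kcal/mol.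

At B3LYP-D3(BJ)/def2-SVP the hydroxymethyl member shows a reaction energy of -83.2 kcal/mol, the trifluoromethyl member one of -87.6 kcal/mol; the two differ by 4.4 kcal/mol, with the trifluoromethyl member the lower.

The difference, the trifluoromethyl member's reaction energy less the hydroxymethyl member's, is what a formal exchange would cost or give: the trifluoromethyl member's reaction forwards together with the hydroxymethyl member's backwards.

Putting B3LYP-D3(BJ)/def2-SVP in place of B3LYP/def2-SVP shifts the hydroxymethyl member's reaction energy by -8.2 kcal/mol and the trifluoromethyl member's by -8.1 kcal/mol; the difference between the two changes by 0.1 kcal/mol, from -4.5 kcal/mol to -4.4 kcal/mol.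

For this class the count runs over 545 pairs, which draw on 374 reactions: one reaction energy shifts by 7.2 kcal/mol and a pair's difference by 0.6 kcal/mol (median sizes); in eight pairs out of ten the difference changes by 1.1 kcal/mol at most; for the 483 pairs that can be ranked at B3LYP/def2-SVP, the ranking at B3LYP-D3(BJ)/def2-SVP is the same in 462, reversed in none and too close to call in 21; this pair was itself counted.

On a further pair from this class, carry the difference at B3LYP/def2-SVP over unchanged; eight times out of ten the difference at B3LYP-D3(BJ)/def2-SVP lies within 1.1 kcal/mol of that; the ranking is kept in 462 of 483 ranked pairs; for a single reaction energy the median shift is 7.2 kcal/mol, two times the difference's 0.6 kcal/mol or more; what is measured is the change of level, not the error of either level.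

This pair: a change of 0.1 kcal/mol in the difference, within the 1.1 kcal/mol that covers eight pairs in ten; at B3LYP/def2-SVP as at B3LYP-D3(BJ)/def2-SVP, the lower reaction energy belongs to the trifluoromethyl member.

How often such an estimate holds was counted on some computed cases of the class; for further cases it may hold less often.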